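Two new bonds have to be made in `c1ccc([N-:6][N+:7]#[CH:5])cc1.C1COC([C:4]#[N:2])O1>>c1ccc(-[n:6]2[n:7][cH:5][n:2][c:4]2C2OCCO2)cc1`: C5-N2 and N6-C4. None has to be broken as drawn. The reactant `[CH:5]#[N+:7][N-:6]c1ccccc1` carries a phenyl ring on N6, which bears a formal negative charge. Next to it stands N7, with a formal positive charge, and N7 is joined by a triple bond to C5, which holds one hydrogen. These three atoms make up a chain, with N7 in the middle, and N7 takes part in neither new bond. The other reactant, `[N:2]#[C:4]C1OCCO1`, holds the cyano group, with C4 triple-bonded to N2, and C4 is attached to a five-membered ring of three carbon atoms and two oxygen atoms. Each new bond joins one atom of the chain to one atom of the cyano group: C5 meets N2, and N6 meets C4.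

The product `c1ccc(-[n:6]2[n:7][cH:5][n:2][c:4]2C2OCCO2)cc1` contains a new five-membered ring made up of N6, N7, C5, N2 and C4, three atoms from one reactant and two from the other. In it, N6 keeps its phenyl ring, C4 keeps the ring with the two oxygen atoms, and C5 keeps its hydrogen. The bonds C5-N7 and N2-C4, drawn triple in the reactants, now lie inside this ring, as does N7-N6. As drawn, from left to right, this step is a 1,3-dipolar cycloaddition of a nitrile imine to a cyano group.

Following the path calls for an energy scale and a measure of bonding. What follows is electronic energy at B3LYP-D3(BJ)/def2-SVP in the gas phase, with each barrier counted from the complex of the two partners, wherever nothing else is named. By bond order is meant the Wiberg bond order in the IAO basis. The pairs to watch are C5 with N2 and N6 with C4. In the calculation, at 2% of the stretch of the path in which the bonds change, the electronic energy at B3LYP-D3(BJ)/def2-SVP in the gas phase is 6.7 kcal/mol above the complex of the two partners, with C5-N2 at 2.53 Å (bond order 0.07), N6-C4 at 2.50 Å (0.07).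

How high is the barrier on the way to the new ring? The calculation gives a 10.4 kcal/mol barrier in electronic energy above the complex of the two partners at B3LYP-D3(BJ)/def2-SVP in the gas phase, with a 12.3 kcal/mol barrier in electronic energy above the complex of the two partners at ωB97M-V/def2-TZVP//B3LYP-D3(BJ)/def2-SVP in the gas phase beside it. Where does the transition state lie? The transition state comes at 27% of the stretch of the path in which the bonds change. How much of the change in bond order has been made at that point? The two forming bonds have made 18% of their change in bond order at the transition state, on average: by that measure (under 40% early, over 60% late) it is early; where it lies on the way, in per cent of the stretch, is another measure. The path runs in one stage.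

Again with C5-N2 and N6-C4 in view, at 97% of the stretch of the path in which the bonds change, the electronic energy at B3LYP-D3(BJ)/def2-SVP in the gas phase is 56.5 kcal/mol below the complex of the two partners, with C5-N2 at 1.38 Å (bond order 1.26), N6-C4 at 1.49 Å (1.14). From the point at 97% of that stretch the energy has 19.3 kcal/mol yet to fall to the minimum at the product end of the path. In the calculation, the step has a -75.8 kcal/mol reaction energy in electronic energy between the minima at the two ends of the path at B3LYP-D3(BJ)/def2-SVP in the gas phase.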